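Let us begin with what the forecaster could see: the structures, the bonds that change, the level, the medium and the question put to it. It could see no number from the calculation, and we will keep the numbers off the board until we have read the drawing too. Here is the step: `C[C@@]1([N+](=O)[O-])C[C@@H:5]2[C:1](=O)[O:6][C@H:2]1[CH:9]=[CH:4]2>>O=[C:1]=[O:6].C[C@@]1([N+](=O)[O-])C[CH:5]=[CH:4][CH:9]=[CH:2]1`. The step drawn here, read from left to right, is a retro-Diels-Alder loss of carbon dioxide from the bicyclic adduct of a 2-pyrone and an alkene.

Let us walk round the reactant. C1 is the carbonyl carbon of the lactone bridge, bonded to C5 and to O6, and O6 is bonded to C2. C2 and C5 are the two bridgeheads. One path between them runs through C9 and C4, which share the double bond of the reactant. The other path runs from C2 through the quaternary carbon, with its methyl and nitro groups, and then through a methylene carbon to C5. The carbons of these two paths and the two bridgeheads make up a six-membered ring.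

Now we read off the changes. C5-C1 and C2-O6 break. O6-C1 rises to a double bond, and C1 and O6 leave as carbon dioxide. C5-C4 and C9-C2 each rise to a double bond, while C4-C9 drops to a single bond. The ring left behind carries a conjugated diene.

From here we follow the forecaster. The forecaster reasoned that the carbon-oxygen bond was the more polar and the weaker of the two. It thought that the oxygen would draw electron density toward the departing carbon dioxide as that bond stretched. It reasoned that the carbon-carbon bond would be less polar and would lag. It expected C2-O6 to be more extended than C5-C1 at the transition state, with both beyond their equilibrium lengths. The forecaster judged that the conjugated diene and the carbon dioxide would make the step run downhill. That gain should give a central transition state. The forecaster guessed a figure for the barrier and a length for each of the two bonds.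

Now we turn to the calculation, and we take the carbon-carbon bond to begin with. The path opens with a C5-C1 distance of 1.53 Å at the reactant end of the path, and the optimised saddle point has a C5-C1 distance of 1.79 Å at the transition state. The forecast of 2.30 Å for C5-C1 was 0.51 Å too long.

On the oxygen side, the path opens with a C2-O6 distance of 1.45 Å at the reactant end of the path, and the saddle point has a C2-O6 distance of 2.16 Å at the transition state. The forecast of 2.05 Å for C2-O6 was 0.11 Å too short, which counts as a hit.

Lengths are one way to count progress, and bond orders are another. Bond orders are Wiberg bond orders in the IAO basis and charges are IAO charges, at B3LYP-D3(BJ)/def2-SVP. At the saddle point the two breaking bonds carry a bond order of 0.58 for C5-C1 at the transition state and a bond order of 0.28 for C2-O6. C5-C1 has made 38% of its change in bond order, and C2-O6 has made 69% of its change in bond order. The two breaking bonds have made 53% of their change in bond order on average. The blind forecast that the transition state would be central holds: this is a central transition state.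

What about the bonds around the ring? The same structure carries a bond order of 1.28 for C5-C4 at the transition state, a bond order of 1.44 for C9-C2 and a bond order of 1.44 for C4-C9. In the departing fragment we find a bond order of 1.49 for O6-C1.

Which motion carries the molecule over the saddle? The calculation finds a single imaginary frequency of 540i cm-1. Of the stretching of the two breaking bonds in the imaginary mode, C5-C1 makes up 67%. The path runs in one stage.

That leaves the energies, and we need to fix our terms before we write any of them down. What follows is electronic energy at PBE0-D3(BJ)/def2-TZVP on geometries from B3LYP-D3(BJ)/def2-SVP in the gas phase wherever nothing else is named, with each barrier counted from the reactant at its lowest located minimum. For the two ends of the step, we have a reaction energy in electronic energy between the separate, relaxed molecules of the two sides at PBE0-D3(BJ)/def2-TZVP//B3LYP-D3(BJ)/def2-SVP in the gas phase that comes to -3.4 kcal/mol.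

Next we ask what a surrounding continuum does to the climb. Going from the gas phase to the SMD (solvation model based on density) continuum model of acetonitrile at B3LYP-D3(BJ)/def2-SVP, in electronic energy, lowers the barrier, counted from the reactant at its lowest located minimum, by 1.5 kcal/mol. Going from the gas phase to the SMD (solvation model based on density) continuum model of toluene at B3LYP-D3(BJ)/def2-SVP, in electronic energy, moves the barrier, counted from the reactant at its lowest located minimum, by 0.7 kcal/mol, which counts as about the same.

Back in the gas phase, we come to the height of the climb itself. With the saddle point and the minima on both sides kept as optimised at B3LYP-D3(BJ)/def2-SVP, the barrier in electronic energy above the reactant at its lowest located minimum in the gas phase comes to 32.1 kcal/mol at B3LYP-D3(BJ)/def2-SVP, 31.5 kcal/mol at B3LYP-D3(BJ)/6-31G(d), 39.2 kcal/mol at ωB97M-V/def2-TZVP, 36.6 kcal/mol at ωB97X-D/6-311+G(d,p) and 35.7 kcal/mol at PBE0-D3(BJ)/def2-TZVP. The blind forecast of 31.0 kcal/mol for the barrier in electronic energy above the reactant at its lowest located minimum at PBE0-D3(BJ)/def2-TZVP//B3LYP-D3(BJ)/def2-SVP in the gas phase was 4.7 kcal/mol too low.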